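The question: how high is the barrier of the step `CS(=O)(=O)[C:7]([CH:4]=[CH2:2])=[CH2:9].FC(F)[CH:1]=[O:5]>>CS(=O)(=O)[C:7]1=[CH:4][CH2:2][O:5][C@H:1](C(F)F)[CH2:9]1`, when one and the same saddle point can be quoted as several different numbers?

Two bonds have to be made, C9-C1 and C2-O5. In the drawn structures C1-O5 drops to a single bond, as do C9-C7 and C4-C2, and C7-C4 rises to a double bond. The diene `[CH2:2]=[CH:4][C:7](=[CH2:9])S(C)(=O)=O` carries the methylsulfonyl group on C7 and offers its two ends, C9 and C2. The partner `[O:5]=[CH:1]C(F)F` offers the carbon-oxygen double bond C1-O5, with the difluoromethyl group on C1. C9 joins C1 and C2 joins O5, so a ring of six atoms closes, running through C7, C4, C2, O5, C1 and C9. In the product `CS(=O)(=O)[C:7]1=[CH:4][CH2:2][O:5][C@H:1](C(F)F)[CH2:9]1`, C1 is a stereocentre.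

The step drawn here, read from left to right, is a hetero-Diels-Alder reaction of a diene with a heterodienophile.

The saddle point of this step is the exo one, with difluoromethyl as the reference group.

Three questions are open. How high does the barrier come out? How far does that number move when the same geometries are taken to other levels of theory? How far does it move when a continuum solvent surrounds them?

Any answer needs a convention for its energies: the level is ωB97M-V/def2-TZVP//B3LYP-D3(BJ)/def2-SVP in the gas phase, the energies are given in electronic energy and a barrier is counted from the separated molecules, unless something else is named. On this convention the calculation gives a 19.3 kcal/mol barrier at ωB97M-V/def2-TZVP//B3LYP-D3(BJ)/def2-SVP in the gas phase, in electronic energy, above the separated molecules.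

Keeping the geometries and changing only the level produces a row of values. The barrier in electronic energy above the separated molecules in the gas phase, always with the saddle point and the minima on both sides as optimised at B3LYP-D3(BJ)/def2-SVP, comes to 12.3 kcal/mol at B3LYP-D3(BJ)/def2-SVP, 17.1 kcal/mol at B3LYP-D3(BJ)/def2-TZVP, 18.8 kcal/mol at M06-2X/def2-TZVP, 10.5 kcal/mol at PBE0-D3(BJ)/def2-SVP and 19.3 kcal/mol at ωB97M-V/def2-TZVP. Each of these can be set against the level of the geometry itself. With the functional kept and the basis set changed, from B3LYP-D3(BJ)/def2-SVP to B3LYP-D3(BJ)/def2-TZVP//B3LYP-D3(BJ)/def2-SVP the barrier, counted from the separated molecules, rises by 4.8 kcal/mol; both barriers are in electronic energy in the gas phase. With both functional and basis set changed, from B3LYP-D3(BJ)/def2-SVP to M06-2X/def2-TZVP//B3LYP-D3(BJ)/def2-SVP the barrier, counted from the separated molecules, rises by 6.5 kcal/mol; both barriers are in electronic energy in the gas phase. With the functional changed and the basis set kept, from B3LYP-D3(BJ)/def2-SVP to PBE0-D3(BJ)/def2-SVP//B3LYP-D3(BJ)/def2-SVP the barrier, counted from the separated molecules, falls by 1.8 kcal/mol; both barriers are in electronic energy in the gas phase.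

The solvent comes last, with two continuum models applied to each of two solvents. Starting with the first solvent, the barrier, counted from the separated molecules, moves by 0.7 kcal/mol on the way from the gas phase into a conductor-like polarizable continuum model of acetonitrile, at B3LYP-D3(BJ)/def2-SVP, in electronic energy: the two values count as about the same. With the second model of that solvent, the barrier, counted from the separated molecules, moves by 0.1 kcal/mol on the way from the gas phase into the SMD (solvation model based on density) continuum model of acetonitrile, at B3LYP-D3(BJ)/def2-SVP, in electronic energy: the two values count as about the same. Turning to the other solvent, the barrier, counted from the separated molecules, moves by 0.4 kcal/mol on the way from the gas phase into a conductor-like polarizable continuum model of toluene, at B3LYP-D3(BJ)/def2-SVP, in electronic energy: the two values count as about the same. Its second model completes the set: the barrier, counted from the separated molecules, moves by 0.0 kcal/mol on the way from the gas phase into the SMD (solvation model based on density) continuum model of toluene, at B3LYP-D3(BJ)/def2-SVP, in electronic energy: the two values count as about the same.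

Where does the step lead?

The step has a reaction energy of -33.8 kcal/mol at ωB97M-V/def2-TZVP//B3LYP-D3(BJ)/def2-SVP in the gas phase, in electronic energy, between the minima at the two ends of the path.

The path shows a reaction energy of -31.1 kcal/mol at B3LYP-D3(BJ)/def2-SVP in the gas phase, in electronic energy, between the minima at the two ends of the path.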